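We start at the board with the step as drawn: `[CH2:3]=[S+:1][O-:6].CC(C)(C)C(=O)[CH:5]=[CH2:4]>>CC(C)(C)C(=O)[C@@H:5]1[O:6][S:1][CH2:3][CH2:4]1`.

The forecaster thought that the acyl group should draw electron density away from the terminal carbon C4 and that C4 would be the electrophilic end of the vinyl group. The forecaster reasoned that C3 should carry the nucleophilic character of the sulfine, so that C3-C4 should be the leading bond. The forecaster expected O6 to make a weaker and longer bond to C5, the carbon next to the acyl group. The forecaster reasoned that a reactive sulfine and an activated enone should ease the barrier, and that the tert-butyl group should add some cost. From those two bonds and the ring formation the forecaster concluded that the transition state should be central.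

Now we read the drawing again with care and turn to the calculation. As drawn, from left to right, this step is a 1,3-dipolar cycloaddition of a sulfine (a thiocarbonyl oxide) to an alkene. Partner A is `[CH2:3]=[S+:1][O-:6]`, which bears S1, C3 and O6, and partner B is `[CH2:4]=[CH:5]C(=O)C(C)(C)C`, which bears C4 and C5. We see C3 joined to S1 by a double bond and S1 joined to O6. The vinyl group has C4 at its end and C5 next to the carbonyl, and the carbonyl carries the tert-butyl group. Two bonds form, C3-C4 and O6-C5. C4-C5 drops to a single bond, and C3-S1 drops to a single bond. Five atoms close into a ring: O6, S1, C3, C4 and C5. The transition state we are looking at is exo, with the carbonyl group s-cis to the C4-C5 double bond.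

What distances does that saddle point have? We begin with the carbon-carbon contact, where the optimised structure has a C3-C4 distance of 2.05 Å at the transition state. The forecast of 2.25 Å for C3-C4 was 0.20 Å too long. To give that contact a scale, we write next to it a C3-C4 distance of 1.53 Å at the product end of the path. Turning to the oxygen end, the structure has an O6-C5 distance of 2.44 Å at the transition state. The forecast of 2.55 Å for O6-C5 was 0.11 Å too long, which counts as a hit. Beside it on the board goes an O6-C5 distance of 1.42 Å at the product end of the path.

Next we put up the frontier orbitals. Partner A has the HOMO of partner A at -7.3 eV at B3LYP-D3(BJ)/def2-SVP and the LUMO of partner A at -2.3 eV at B3LYP-D3(BJ)/def2-SVP. Partner B brings the HOMO of partner B at -6.8 eV at B3LYP-D3(BJ)/def2-SVP and the LUMO of partner B at -1.7 eV at B3LYP-D3(BJ)/def2-SVP. The gap from the HOMO of partner A to the LUMO of partner B at B3LYP-D3(BJ)/def2-SVP, 5.6 eV, is larger than the gap from the HOMO of partner B to the LUMO of partner A at B3LYP-D3(BJ)/def2-SVP, 4.5 eV.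

Now for energies: barriers are counted from the complex of the two partners; unless something else is named they are given in electronic energy, in the gas phase, at ωB97M-V/def2-TZVP//B3LYP-D3(BJ)/def2-SVP. What does it take to reach the saddle point? Each partner pays to take its transition-state shape. The electronic distortion energy of partner B at B3LYP-D3(BJ)/def2-SVP in the gas phase, 8.9 kcal/mol, is smaller than that of partner A, 11.7 kcal/mol. Against those costs we write an electronic interaction energy of -18.8 kcal/mol between the two distorted partners at the transition state at B3LYP-D3(BJ)/def2-SVP in the gas phase.

Now the height of the pass itself. The calculation gives a 20.9 kcal/mol barrier in electronic energy above the complex of the two partners at ωB97M-V/def2-TZVP//B3LYP-D3(BJ)/def2-SVP in the gas phase. The blind forecast of 15.5 kcal/mol for the barrier in electronic energy above the complex of the two partners at ωB97M-V/def2-TZVP//B3LYP-D3(BJ)/def2-SVP in the gas phase was 5.4 kcal/mol too low. Beyond the pass lies the product. The whole step carries a -29.0 kcal/mol reaction energy in electronic energy between the minima at the two ends of the path at ωB97M-V/def2-TZVP//B3LYP-D3(BJ)/def2-SVP in the gas phase.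

One question remains on the board: how far have the bonds come at the saddle point? By bond order is meant the Wiberg bond order in the IAO basis, at B3LYP-D3(BJ)/def2-SVP. The two new bonds show a C3-C4 bond order of 0.47 at the transition state and an O6-C5 bond order of 0.22. Among the bonds already present we read a C3-S1 bond order of 1.32, a C4-C5 bond order of 1.48 and an S1-O6 bond order of 1.19. We also note a synchronicity of 0.66 at the transition state. C3-C4 has covered 46% of the way to its product bond order at the transition state, and O6-C5 has covered 23% of the way to its product bond order. On average the two forming bonds stand at 34% of their change in bond order. The blind forecast that the transition state would be central does not hold: the transition state is early.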